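Bonds first, in `CO[C@H:1]1[CH2:5][C:7](C(F)(F)F)=[N:6]1>>CO/[CH:1]=[N:6]/[C:7](C(F)(F)F)=[CH2:5]`: C5-C1 breaks. N6-C1 rises to a double bond, C5-C7 rises to a double bond, and C7-N6 drops to a single bond. No bond forms between atoms that were unbonded in the reactant. The starting molecule is a ring of four atoms, and the step opens it. The trifluoromethyl group sits on C7 in reactant and product.

Now the one change: the methoxy member starts from `CO[C@H:1]1[CH2:5][C:7](C(F)(F)F)=[N:6]1`, the propyl member from `CCC[C@H:1]1[CH2:5][C:7](C(F)(F)F)=[N:6]1`. In the first, oxygen is bound directly to C1; in the second, a carbon chain is. C1 is an atom that loses a bond in this step, the one to C5, and it is also one end of N6-C1. The varied group therefore stands directly on a reacting atom.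

Questions for later me: how high is the barrier with each group? How long is C5-C1 at each transition state? What charge sits on C1 and on C5? Where does each reaction end?

Energies to start with. The level is ωB97M-V/def2-TZVP//B3LYP-D3(BJ)/def2-SVP in the gas phase and the energies are given in electronic energy, unless something else is named; a barrier is counted from the reactant at its lowest located minimum. Going from the methoxy member to the propyl member raises the barrier in electronic energy above the reactant at its lowest located minimum at ωB97M-V/def2-TZVP//B3LYP-D3(BJ)/def2-SVP in the gas phase by 10.4 kcal/mol, from 24.7 kcal/mol to 35.1 kcal/mol.

Next, each transition state, bond by bond. Charges are IAO charges and bond orders are Wiberg bond orders in the IAO basis, at B3LYP-D3(BJ)/def2-SVP. The group stands on C1. The bond to ask about is C5-C1. How long is it at the saddle point? C5-C1 at the transition state of the methoxy member, 2.04 Å, is shorter than that bond at the transition state of the propyl member, 2.11 Å.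

Then the two atoms of that bond, one at a time. C1 carries the varied group. For that atom, the charge on C1 at the transition state of the propyl member, 0.07 e, is more negative than that at the transition state of the methoxy member, 0.23 e. At the other end of the breaking bond, the charge on C5 at the transition state of the propyl member, -0.35 e, is more positive than that at the transition state of the methoxy member, -0.39 e.

Where along the path does the saddle point sit? The transition state is central in both members.

And where does the step end, with C5-C7 and N6-C1 drawn as double bonds in the product? The reaction energy in electronic energy between the separate, relaxed molecules of the two sides at ωB97M-V/def2-TZVP//B3LYP-D3(BJ)/def2-SVP in the gas phase for the methoxy member, -15.1 kcal/mol, is lower than that for the propyl member, -5.5 kcal/mol.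

One further pair of barriers remains: the barrier in electronic energy above the reactant at its lowest located minimum at B3LYP-D3(BJ)/def2-SVP in the gas phase for the methoxy member, 21.5 kcal/mol, is lower than that for the propyl member, 32.0 kcal/mol.

Does the C5-C1 distance at the transition state go along with the barrier here?

In this pair the lower barrier in electronic energy above the reactant at its lowest located minimum at ωB97M-V/def2-TZVP//B3LYP-D3(BJ)/def2-SVP in the gas phase goes with the shorter C5-C1 distance at the transition state.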